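What sits on the reacting atoms in `FC(F)(F)[C:6]#[N+:2][O-:8].CO[C@H](C)[CH:3]=[O:7]>>CO[C@H](C)[C@H:3]1[O:8][N:2]=[C:6](C(F)(F)F)[O:7]1`? C6 carries a trifluoromethyl group and is bonded to N2, which carries O8 with its formal negative charge. C3 is an aldehyde carbon, doubly bonded to O7, and the carbon next to it bears a methoxy group and a methyl group. As drawn, from left to right, this step is a 1,3-dipolar cycloaddition of a nitrile oxide to a carbonyl group. C6-O7 forms and O8-C3 forms in this step, C6-N2 drops to a double bond, and O7-C3 drops to a single bond. C3, O8, N2, C6 and O7 make up a ring of five atoms in the product.

Two things have to be known before any number here can be trusted. How high is the barrier of this step? And when someone says "the barrier", which quantity is meant? One saddle point stands behind every number that comes next. Unless something else is named, an energy here is an electronic energy at ωB97M-V/def2-TZVP on geometries from B3LYP-D3(BJ)/def2-SVP in the gas phase, and a barrier is counted from the separated molecules. On that footing the calculation finds a barrier in electronic energy above the separated molecules at ωB97M-V/def2-TZVP//B3LYP-D3(BJ)/def2-SVP in the gas phase that comes to 14.6 kcal/mol.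

Is the bare electronic energy the number to quote? The first correction to ask about is the zero-point energy. Going from electronic energy to electronic energy with zero-point energy at B3LYP-D3(BJ)/def2-SVP in the gas phase raises the barrier, counted from the separated molecules, by 1.2 kcal/mol. The step then has a barrier in electronic energy with zero-point energy above the separated molecules at ωB97M-V/def2-TZVP//B3LYP-D3(BJ)/def2-SVP in the gas phase that comes to 15.8 kcal/mol.

What about enthalpy? Going from electronic energy to enthalpy at B3LYP-D3(BJ)/def2-SVP in the gas phase moves the barrier, counted from the separated molecules, by 0.5 kcal/mol, which counts as about the same. The figure itself is a barrier in enthalpy above the separated molecules at ωB97M-V/def2-TZVP//B3LYP-D3(BJ)/def2-SVP in the gas phase that comes to 15.1 kcal/mol.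

A sceptic has to ask next how the vibrations are counted. Going from electronic energy to free energy (harmonic, 1 atm) at B3LYP-D3(BJ)/def2-SVP in the gas phase raises the barrier, counted from the separated molecules, by 14.8 kcal/mol. That puts the step at a barrier in free energy (harmonic, 1 atm) above the separated molecules at ωB97M-V/def2-TZVP//B3LYP-D3(BJ)/def2-SVP in the gas phase that comes to 29.4 kcal/mol. The treatment of low modes after Grimme gives each vibration an entropy between that of a harmonic oscillator and that of a free rotor, the closer to the rotor the softer the vibration, while zero-point energy and enthalpy stay harmonic. Going from electronic energy to free energy (low modes after Grimme, 1 atm) at B3LYP-D3(BJ)/def2-SVP in the gas phase raises the barrier, counted from the separated molecules, by 15.0 kcal/mol. The calculation then arrives at a barrier in free energy (low modes after Grimme, 1 atm) above the separated molecules at ωB97M-V/def2-TZVP//B3LYP-D3(BJ)/def2-SVP in the gas phase that comes to 29.6 kcal/mol.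

Which standard state is meant? That is the last thing to pin down. One answer is a barrier in free energy (harmonic, 1 M) above the separated molecules at ωB97M-V/def2-TZVP//B3LYP-D3(BJ)/def2-SVP in the gas phase that comes to 27.6 kcal/mol. The other is a barrier in free energy (low modes after Grimme, 1 M) above the separated molecules at ωB97M-V/def2-TZVP//B3LYP-D3(BJ)/def2-SVP in the gas phase that comes to 27.7 kcal/mol.

Where does the step lead once the ring has closed? The step has a -38.5 kcal/mol reaction energy in electronic energy between the minima at the two ends of the path at ωB97M-V/def2-TZVP//B3LYP-D3(BJ)/def2-SVP in the gas phase. The calculation also has a -28.6 kcal/mol reaction energy in electronic energy between the minima at the two ends of the path at B3LYP-D3(BJ)/def2-SVP in the gas phase.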